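`O=C(c1ccc[c:4](-[c:7]2[n:5][o:2][c:9](=O)[o:6]2)c1)C(F)(F)F`

On the benzene ring of the reactant, the aryl carbon C4 carries a heterocycle through C7, and a trifluoromethyl ketone group stands meta to C4. The heterocycle is a five-membered ring of two carbons, one nitrogen and two oxygens. Its atom C7 is bonded to N5 and O6, N5 is bonded to O2, and both O2 and O6 sit on C9, which also carries an exocyclic carbonyl oxygen. The reaction as drawn is `O=C(c1ccc[c:4](-[c:7]2[n:5][o:2][c:9](=O)[o:6]2)c1)C(F)(F)F>>O=C(c1ccc[c:4]([N:5]=[C:7]=[O:6])c1)C(F)(F)F.O=[C:9]=[O:2]`. The step drawn here, read from left to right, is a loss of carbon dioxide from a dioxazolone to an isocyanate (the Lossen type).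

The drawing shows what has to change. C4-N5 forms and C4-C7 breaks, and the aryl group ends on nitrogen. N5-O2 breaks, and C9-O6 breaks. C7-O6 rises to a double bond, and O2-C9 rises to a double bond. The atoms O2 and C9 leave with the exocyclic oxygen as carbon dioxide, while N5, C7 and O6 stay on C4 as the isocyanate group. One molecule becomes two, and the heterocycle is gone. The ketone group is drawn alike on both sides.

The saddle point and the minima on both sides were optimised at B3LYP-D3(BJ)/def2-SVP, and ωB97X-D/6-311+G(d,p) and ωB97X-D/def2-TZVP are single points on those geometries. How high is this saddle point, and how far does its number differ from level to level? As a convention for what comes next, energies are given in electronic energy at B3LYP-D3(BJ)/def2-SVP in the gas phase, unless something else is named, and a barrier is counted from the reactant at its lowest located minimum.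

The two single-point levels are taken here in turn, beginning with the shifts. Set against B3LYP-D3(BJ)/def2-SVP, ωB97X-D/6-311+G(d,p)//B3LYP-D3(BJ)/def2-SVP moves the barrier, counted from the reactant at its lowest located minimum, by 0.6 kcal/mol, which counts as about the same, both in electronic energy in the gas phase. For the second single-point level, set against B3LYP-D3(BJ)/def2-SVP, ωB97X-D/def2-TZVP//B3LYP-D3(BJ)/def2-SVP raises the barrier, counted from the reactant at its lowest located minimum, by 3.3 kcal/mol, both in electronic energy in the gas phase. What, then, are the barriers themselves? The barrier in electronic energy above the reactant at its lowest located minimum in the gas phase, always with the saddle point and the minima on both sides as optimised at B3LYP-D3(BJ)/def2-SVP, comes to 42.5 kcal/mol at B3LYP-D3(BJ)/def2-SVP, 43.1 kcal/mol at ωB97X-D/6-311+G(d,p) and 45.8 kcal/mol at ωB97X-D/def2-TZVP.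

How do the two sides of the step compare in energy? Reactant and products at the level of the geometries give a reaction energy of -42.1 kcal/mol in electronic energy between the separate, relaxed molecules of the two sides at B3LYP-D3(BJ)/def2-SVP in the gas phase. The first single-point level yields a reaction energy of -45.5 kcal/mol in electronic energy between the separate, relaxed molecules of the two sides at ωB97X-D/6-311+G(d,p)//B3LYP-D3(BJ)/def2-SVP in the gas phase. The second yields a reaction energy of -43.6 kcal/mol in electronic energy between the separate, relaxed molecules of the two sides at ωB97X-D/def2-TZVP//B3LYP-D3(BJ)/def2-SVP in the gas phase.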